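Read the groups on the reacting atoms straight off the drawing: `[H]/N=[CH:8]\[CH:2]=C.N[NH:5]O>>C=[CH2:2].[H]/N=[CH:8]\[N:5](N)O`. The steps classed with this one are steps that start from two molecules, taken from a public data set and computed anew; they share one pattern of bonds with it: a carbon-hydrogen bond forms, a carbon-nitrogen bond forms, a carbon-carbon bond breaks and a hydrogen-nitrogen bond breaks. Of a structure only the changing bonds, and which of them have an atom in common, decide on membership; 10 non-hydrogen atoms is the largest member's size. What does C8 carry? You see one hydrogen and a double bond to an imine nitrogen, which bears a hydrogen of its own. Its neighbour C2 carries one hydrogen and a double bond to a methylene end, and the single bond C8-C2 joins these two double-bonded units. And the partner? It is a chain of two nitrogens, in which N5 carries H5, a hydroxy group and an amino group. Now take the bonds, as you can read them from the two sides of the arrow. C8-C2 breaks, which parts the imine end from the methylene end. N5-H5 breaks as well. Where do the loose ends go? The new bond N5-C8 forms, and the new bond H5-C2 forms. At the saddle point, the reacting atoms form a ring of four atoms, running C2, C8, N5, H5. What is new on the product side? C2 now bears the former H5 in ethene, `C=C`, and C8 now bears N5 in `[H]/N=C\N(N)O`. Counted from the separated molecules: electronic energies, gas phase, geometries from B3LYP-D3(BJ)/def2-SVP throughout. This step's barrier reads 73.5 kcal/mol at B3LYP-D3(BJ)/def2-SVP and 80.7 kcal/mol at ωB97M-V/def2-TZVP, a move by +7.2 kcal/mol. Eight of ten of the 90 steps of its class computed alike show a move between +3.6 kcal/mol and +8.7 kcal/mol, with a median of +7.3 kcal/mol: this step lies inside that span. For a next step of this class computed alike, add the class's median to its barrier at B3LYP-D3(BJ)/def2-SVP and allow 3.7 kcal/mol either way for the barrier at ωB97M-V/def2-TZVP: it held in eight of ten or more of these steps. This step's own two misses: 7.2 kcal/mol with nothing added, 0.1 kcal/mol with the median added (80.8 kcal/mol against 80.7 kcal/mol); the second is within the allowance. The 90 steps counted include this step.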